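Start with what is drawn. In the reactant `Fc1cccc([C:1]([S:7][CH2:6][CH:9]=[CH2:8])=[CH2:4])c1` the carbon C1 carries three things: a phenyl ring with a fluorine at its meta position, the methylene end C4 through a double bond, and the sulfur S7. The sulfur is tied to an allyl group, C6 next to it, then C9, then the terminal C8. The product `Fc1cccc([C:1](=[S:7])[CH2:4][CH2:8][CH:9]=[CH2:6])c1` has the same atoms joined differently. C4-C8 forms and S7-C6 breaks. C1-S7 rises to a double bond, and C6-C9 rises to a double bond. C4-C1 drops to a single bond, and C9-C8 drops to a single bond. At the transition state the reacting atoms form a ring of six atoms, a chair.

How high would one place the climb from the structures alone? The forecaster reasoned that the bond from sulfur to the allyl carbon was long and weak. It reasoned that a large, polarizable sulfur should make the reshuffling of bonds easy and keep the barrier below that of the oxygen analog. The aryl ring on C1 was expected to spread out whatever character develops there and to take something off the barrier, while the remote fluorine was expected to do next to nothing. For the energy of reaction, the forecaster argued that a thiocarbonyl should be much weaker than a carbonyl, so that the driving force would be slight. The conjugation lost on the alkene side was expected to be repaid by conjugation of the ring with the thioketone.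

Now the numbers, with the convention stated once: barriers are counted from the reactant at its lowest located minimum; unless something else is named they are given in electronic energy, in the gas phase, at ωB97M-V/def2-TZVP//B3LYP-D3(BJ)/def2-SVP. For this saddle point the calculation finds a barrier in electronic energy above the reactant at its lowest located minimum at ωB97M-V/def2-TZVP//B3LYP-D3(BJ)/def2-SVP in the gas phase that comes to 25.7 kcal/mol. The blind forecast of 27.0 kcal/mol for the barrier in electronic energy above the reactant at its lowest located minimum at ωB97M-V/def2-TZVP//B3LYP-D3(BJ)/def2-SVP in the gas phase came out 1.3 kcal/mol too high, which counts as a hit.

The same saddle point can be quoted in other kinds of energy. Taking the zero-point step, going from electronic energy to electronic energy with zero-point energy at B3LYP-D3(BJ)/def2-SVP in the gas phase moves the barrier, counted from the reactant at its lowest located minimum, by 0.0 kcal/mol, which counts as about the same. With the thermal terms added, going from electronic energy to enthalpy at B3LYP-D3(BJ)/def2-SVP in the gas phase moves the barrier, counted from the reactant at its lowest located minimum, by 0.7 kcal/mol, which counts as about the same. For the plain harmonic treatment, going from electronic energy to free energy (harmonic, 1 atm) at B3LYP-D3(BJ)/def2-SVP in the gas phase moves the barrier, counted from the reactant at its lowest located minimum, by 0.4 kcal/mol, which counts as about the same. The treatment of low modes after Grimme gives each vibration an entropy between that of a harmonic oscillator and that of a free rotor, closer to the rotor the softer the vibration, while zero-point energy and enthalpy stay harmonic. Handled that way, the step has a barrier in free energy (low modes after Grimme, 1 atm) above the reactant at its lowest located minimum at ωB97M-V/def2-TZVP//B3LYP-D3(BJ)/def2-SVP in the gas phase that comes to 26.1 kcal/mol. At the other standard state it has a barrier in free energy (low modes after Grimme, 1 M) above the reactant at its lowest located minimum at ωB97M-V/def2-TZVP//B3LYP-D3(BJ)/def2-SVP in the gas phase that comes to 26.1 kcal/mol.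

The starting point of the count can also be the end of the path itself, and from there comes a barrier in electronic energy above the minimum at the reactant end of the path at ωB97M-V/def2-TZVP//B3LYP-D3(BJ)/def2-SVP in the gas phase that comes to 25.7 kcal/mol.

That leaves the two sides of the equation, for which the computed result is a reaction energy of -2.2 kcal/mol in electronic energy between the separate, relaxed molecules of the two sides at ωB97M-V/def2-TZVP//B3LYP-D3(BJ)/def2-SVP in the gas phase. On this quantity, the blind forecast of -7.0 kcal/mol for the reaction energy in electronic energy between the separate, relaxed molecules of the two sides at ωB97M-V/def2-TZVP//B3LYP-D3(BJ)/def2-SVP in the gas phase came out 4.8 kcal/mol too low.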